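The forecaster thought of a linear dipole at the first sight of the structures. The reaction as drawn is `C[C:6]#[N+:5][S-:8].c1coc([C:3]2=[CH:7]CCC2)n1>>C[C:6]1=[N:5][S:8][C@:3]2(c3ncco3)CCC[C@H:7]12`. The step drawn here, read from left to right, is a 1,3-dipolar cycloaddition of a nitrile sulfide to an alkene. Partner A is `C[C:6]#[N+:5][S-:8]`, which bears N5, C6 and S8, and partner B is `[CH:7]1=[C:3](c2ncco2)CCC1`, which bears C3 and C7. Partner A is a chain of three heavy atoms, with a methyl group on C6 and formal charges on N5 and S8. Partner B is a cyclopentene whose double bond joins C7, which bears a hydrogen, to C3, which bears the oxazole ring. Two bonds form, C6-C7 and S8-C3, while C6-N5 drops from a triple to a double bond and C7-C3 drops to a single bond. The product holds a new five-membered ring fused to the carbocycle.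

The forecaster reasoned that a large sulfur atom would keep its partial bond to C3 long. It thought the substitution at C3 would push that bond further out. The forecaster expected C6-C7 to be further along, with its short product bond and its place at the open end of the alkene. The forecaster argued that a reactive dipole and an alkene conjugated to the oxazole ring should have a small frontier gap. It judged that the approach to C3 would cost some energy against this. The forecaster inferred a barrier above the complex of the partners from the balance of these two effects. The forecaster concluded that a reactive dipole and a strongly exothermic ring closure would place the saddle point early, with both forming bonds still long.

The optimised saddle point has a C6-C7 distance of 2.16 Å at the transition state. The forecast of 2.20 Å for C6-C7 was 0.04 Å too long, which counts as a hit. The sulfur end of the dipole shows an S8-C3 distance of 2.92 Å. The forecast of 2.60 Å for S8-C3 was 0.32 Å too short. The product structure has a C6-C7 distance of 1.52 Å at the product end of the path and an S8-C3 distance of 1.89 Å.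

How far have the bonds come at the saddle point? Charges are IAO charges and bond orders are Wiberg bond orders in the IAO basis, at B3LYP-D3(BJ)/def2-SVP. For the forming bonds the calculation has C6-C7 with a bond order of 0.31 at the transition state and S8-C3 with a bond order of 0.18. The two multiple bonds of the drawing show C6-N5 with a bond order of 2.18 and C7-C3 with a bond order of 1.50. C6-C7 stands at 32% of its change in bond order, and S8-C3 stands at 20% of its change in bond order. On average the two forming bonds stand at 26% of their change in bond order. The blind forecast that the transition state would be early holds: this is an early transition state. Along the path the bonds change in one stage.

The charges come next. Sulfur shows S8 with a charge of -0.16 e at the reactant end of the path and S8 with a charge of -0.03 e at the transition state. The alkene carbon C7 shows C7 with a charge of -0.12 e at the reactant end of the path and C7 with a charge of -0.15 e at the transition state. The two molecules meet with a net charge of 0.01 e on partner A at the transition state and a net charge of -0.01 e on partner B at the transition state.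

Now the energies: the level is ωB97M-V/def2-TZVP//B3LYP-D3(BJ)/def2-SVP in the gas phase and the energies are given in electronic energy, unless something else is named; a barrier is counted from the complex of the two partners. The step as a whole has a reaction energy of -40.5 kcal/mol in electronic energy between the minima at the two ends of the path at ωB97M-V/def2-TZVP//B3LYP-D3(BJ)/def2-SVP in the gas phase. The cost of bending the two molecules can be set against what they gain from each other. The 13.8 kcal/mol of electronic energy to distort partner A, the 6.6 kcal/mol of electronic energy to distort partner B and the electronic interaction energy of -17.6 kcal/mol between them add up to the barrier of 2.8 kcal/mol in electronic energy above the separated molecules at B3LYP-D3(BJ)/def2-SVP in the gas phase. For the reaction as drawn the calculation gives a barrier in electronic energy above the complex of the two partners at ωB97M-V/def2-TZVP//B3LYP-D3(BJ)/def2-SVP in the gas phase that comes to 16.7 kcal/mol. The blind forecast of 13.0 kcal/mol for the barrier in electronic energy above the complex of the two partners at ωB97M-V/def2-TZVP//B3LYP-D3(BJ)/def2-SVP in the gas phase was 3.7 kcal/mol too low.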